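`CC(C)C[C:9]1=[CH:1][CH2:4][CH2:3]1`

Both molecules as drawn carry a four-carbon ring with one double bond, and they differ only in the group on C9: an isobutyl group in `CC(C)CC1=CCC1`, a 3-cyanophenyl group in `N#Cc1cccc(C2=CCC2)c1`. The isobutyl group is attached through a methylene, the 3-cyanophenyl group through a ring carbon, with the cyano group meta to that attachment. The same reaction takes place in both, written with labels for the isobutyl member as `CC(C)C[C:9]1=[CH:1][CH2:4][CH2:3]1>>CC(C)C[C:9]([CH:1]=[CH2:4])=[CH2:3]`. C4-C3 breaks and the ring opens. C9-C3 rises to a double bond, C4-C1 rises to a double bond, and C1-C9 drops to a single bond. The varied group stands on C9, one of the atoms whose bonds change, and C9 is joined to C3, one end of the breaking bond.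

From the structures one would expect broadly similar barriers for the two, with neither end of the breaking bond bearing the group. The forecaster reasoned that any difference would come from how the group on C9 interacts with the developing pi system. It thought the saturated isobutyl chain would be close to neutral. It reasoned that the aryl ring would share in the growing delocalized array at C9 and would lower the transition state more than the reactant. The meta cyano group should slightly weaken that sharing and should leave the picture intact. The forecaster concluded that the 3-cyanophenyl member would have the lower barrier and guessed a figure for the gap.

Unless something else is named, an energy here is an electronic energy at ωB97M-V/def2-TZVP on geometries from B3LYP-D3(BJ)/def2-SVP in the gas phase, and a barrier is counted from the reactant at its lowest located minimum. The blind forecast that the 3-cyanophenyl member would have the lower barrier holds: the barrier in electronic energy above the reactant at its lowest located minimum at ωB97M-V/def2-TZVP//B3LYP-D3(BJ)/def2-SVP in the gas phase for the 3-cyanophenyl member, 37.1 kcal/mol, is lower than that for the isobutyl member, 38.3 kcal/mol. On the size of the difference, the blind forecast of 1.5 kcal/mol for the gap by which the 3-cyanophenyl member would lie below the other, both barriers taken in electronic energy above the reactant at its lowest located minimum at ωB97M-V/def2-TZVP//B3LYP-D3(BJ)/def2-SVP in the gas phase, came out 0.3 kcal/mol too large, which counts as a hit. Put as a single difference, the barrier in electronic energy above the reactant at its lowest located minimum at ωB97M-V/def2-TZVP//B3LYP-D3(BJ)/def2-SVP in the gas phase of the isobutyl member lies 1.2 kcal/mol above that of the 3-cyanophenyl member.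

Attention now passes to the two transition states. The one bond that breaks, C4-C3, is the bond to examine there. C4-C3 at the transition state of the 3-cyanophenyl member, 2.15 Å, and that bond at the transition state of the isobutyl member, 2.14 Å, are about the same. Next comes the position of each saddle point along the path. By bond order is meant the Wiberg bond order in the IAO basis, at B3LYP-D3(BJ)/def2-SVP. The transition state is central in both members.

The remaining question is where the step ends. Each member ends as an open-chain diene, `[CH2:4]=[CH:1][C:9](=[CH2:3])CC(C)C` for isobutyl and `[CH2:4]=[CH:1][C:9](=[CH2:3])c1cccc(C#N)c1` for 3-cyanophenyl, in which C9 keeps its group and is double-bonded to C3 and single-bonded to C1. For these products, the reaction energy in electronic energy between the separate, relaxed molecules of the two sides at ωB97M-V/def2-TZVP//B3LYP-D3(BJ)/def2-SVP in the gas phase for the 3-cyanophenyl member, -4.8 kcal/mol, is higher than that for the isobutyl member, -7.0 kcal/mol. One further pair of barriers remains, taken from the geometry calculations themselves. The barrier in electronic energy above the reactant at its lowest located minimum at B3LYP-D3(BJ)/def2-SVP in the gas phase for the 3-cyanophenyl member, 35.4 kcal/mol, is lower than that for the isobutyl member, 36.6 kcal/mol.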